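The bonds to be made and broken are read from the step as drawn: `CO/[C:9](=[N:4]\C)[N-:1][N+:3]#[C:6]c1ccc(Br)cc1>>CO[c:9]1[n:4](C)[c:6](-c2ccc(Br)cc2)[n:3][n:1]1`. The step drawn here, read from left to right, is a ring closure of an N-imidoyl nitrile imine to a 4H-1,2,4-triazole.

One bond forms, C6-N4, and the drawing marks no bond as broken. The reactant, neutral overall, is an open chain that runs from C6 through N3 and N1 to C9 and on to N4. C6 carries a phenyl ring with bromine at the para position and is joined to N3 by a triple bond. N3 bears a formal positive charge, and N1, its neighbour in the chain, a formal negative charge. C9 is joined to N1 by a single bond, carries a methoxy group through its oxygen, and is double-bonded to N4, which carries a methyl group. C6 and N4 are the two ends of the chain, and the new bond joins them, closing a five-membered ring of C9, N4, C6, N3 and N1. The product carries no formal charges. N1-C9 rises to a double bond and C9-N4 drops to a single bond, while C6-N3, drawn triple in the reactant, is a double bond in the product when its ring is written with localised bonds. N4 ends up bonded to three carbons: C9, C6 and the methyl carbon.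

A barrier is counted from the reactant at its lowest located minimum; the geometries are those optimised in the gas phase, and a solvent model enters by single-point energies on them; one level serves throughout, B3LYP-D3(BJ)/def2-SVP, and the energies are electronic. For this step a barrier of 5.6 kcal/mol in the gas phase stands beside one of 6.8 kcal/mol in a conductor-like polarizable continuum model of acetonitrile: the change of medium shifts the barrier by +1.2 kcal/mol. Taking the 65 counted steps of the class together, this change of medium moves the barrier by +0.9 kcal/mol in the median; +0.1 kcal/mol to +1.4 kcal/mol covers eight of ten steps; this step belongs to those counted and lies within that span. Should a further step of the class come up, the class's rule gives that step's barrier in the conductor-like model of acetonitrile as the one in the gas phase plus 0.9 kcal/mol, plus or minus 0.8 kcal/mol, the span's greatest distance from the median; that margin is on the change of medium alone; at 0.8 kcal/mol the margin is over half of the median's 0.9 kcal/mol: the rule says which way the barrier shifts rather than how far. With this step's own numbers the rule reads 5.6 kcal/mol plus 0.9 kcal/mol, or 6.5 kcal/mol, and the calculation in the conductor-like model of acetonitrile has 6.8 kcal/mol, so that 0.3 kcal/mol lies between the two, inside the margin; had nothing been added, 1.2 kcal/mol would lie between the two.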